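How far apart do the barriers of this step lie in two kinds of calculation, and what can I allow for on a next step of its kind?

Start from the drawing and the groups at the reacting atoms: `C[C:6]#[N+:9][CH2-:4].C[C:7]#[C:2]C1OCCO1>>C[C:6]1=[N:9][CH2:4][C:7](C)=[C:2]1C1OCCO1`. In the ylide, a methyl group sits on C6, which is triply bonded to N9. N9 carries the positive charge and is also bonded to C4, a methylene end with the negative charge. In the alkyne, the triple bond runs between C7 and C2. C7 bears a methyl group, and C2 bears a dioxolane ring, attached through the ring carbon that stands between its two oxygen atoms.

The step drawn here, read from left to right, is a 1,3-dipolar cycloaddition of a nitrile ylide to an alkyne.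

Two bonds form: C6-C2 and C4-C7, each joining an end of the ylide to an end of the alkyne. New in the product is a neutral five-membered ring of C6, N9, C4, C7 and C2. In that ring C6 bears a double bond to N9, C4 is a methylene group bonded to N9 and C7, and C2-C7 is a double bond.

Counted from the complex of the two partners: electronic energies, gas phase, geometries from B3LYP-D3(BJ)/def2-SVP throughout. 12.8 kcal/mol at B3LYP/def2-SVP, 10.0 kcal/mol at B3LYP-D3(BJ)/def2-SVP: this step's barrier moves by -2.8 kcal/mol between the two. Its class, 42 steps computed alike, has a median of -1.7 kcal/mol for that change, with eight of ten from -2.8 kcal/mol to -0.5 kcal/mol: this step lies at the lower edge of that span. For a next step of this class computed alike, add the class's median to its barrier at B3LYP/def2-SVP and allow 1.2 kcal/mol either way for the barrier at B3LYP-D3(BJ)/def2-SVP: of the steps counted, eight of ten or more bear that out. With nothing added this step's barriers at B3LYP/def2-SVP and at B3LYP-D3(BJ)/def2-SVP lie 2.8 kcal/mol apart; once the median is added the distance is 1.1 kcal/mol (the sum: 11.1 kcal/mol): within the allowance. This step does not belong to the 42 steps counted.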